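`CCOC(=O)[N-:2]/[N+:6](C)=[N:7]/C.C[CH:9]=[CH2:1]`

You have two bonds to make here, N7-C9 and N2-C1, and you can read both off the drawing: `CCOC(=O)[N-:2]/[N+:6](C)=[N:7]/C.C[CH:9]=[CH2:1]>>CCOC(=O)[N:2]1[N:6](C)[N:7](C)[C@@H:9](C)[CH2:1]1`. The step drawn here, read from left to right, is a 1,3-dipolar cycloaddition of an azimine to an alkene. What stands on the left? The azimine is a chain of three nitrogens, N2, N6 and N7. N2 carries a formal negative charge and the ethoxycarbonyl group, N6 carries a formal positive charge and a methyl group, and N7 carries a methyl group of its own. The alkene is propene: C9 bears a methyl group and one hydrogen, and C1 bears two hydrogens. What is gone on the right? The two double bonds: N7-N6 drops to a single bond, and C9-C1 drops to a single bond. And the formal charges? In the product, N2 and N6 are both neutral as drawn. What do you end up with? You have one molecule, built on a saturated ring of five atoms, three nitrogens and two carbons. Where does the drawing mark a configuration? At C9, which is a stereocentre on the right.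

Electronic energies in the gas phase are used throughout; each reaction energy is taken between the separate, relaxed molecules of the two sides; one set of geometries, optimised at B3LYP-D3(BJ)/def2-SVP, serves both levels. This step's reaction energy is -39.1 kcal/mol at B3LYP/def2-SVP and -47.3 kcal/mol at B3LYP-D3(BJ)/def2-SVP: a shift of -8.2 kcal/mol. For this class (232 counted steps), the shift has its median at -9.4 kcal/mol; -10.9 kcal/mol to -7.8 kcal/mol holds eight of ten; this step is among those counted and lies inside that span. Given a further step of the class, the class's rule gives its reaction energy at B3LYP-D3(BJ)/def2-SVP as the one at B3LYP/def2-SVP less 9.4 kcal/mol, with a margin of 1.6 kcal/mol, as far as that span reaches from the median; it is the shift's spread that the margin measures: how near either level comes to the true value is another matter. This step by the rule: -39.1 kcal/mol less 9.4 kcal/mol comes to -48.5 kcal/mol, where B3LYP-D3(BJ)/def2-SVP gives -47.3 kcal/mol; the difference, 1.2 kcal/mol, is inside the margin.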